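`C=CC[N:3]=[N+:9]=[N-:6].FC(F)(F)C[C:8]#[CH:1]`

Note to self: start from the drawing. N3 is the azide nitrogen bearing the allyl group, N9 is the middle nitrogen, and N6 is the far end of the azide. On the alkyne, C8 bears the trifluoroethyl group and C1 is the terminal carbon with its hydrogen. The step as drawn is `C=CC[N:3]=[N+:9]=[N-:6].FC(F)(F)C[C:8]#[CH:1]>>C=CC[n:3]1[n:9][n:6][cH:1][c:8]1CC(F)(F)F`. As drawn, from left to right, this step is a 1,3-dipolar cycloaddition of an azide to an alkyne. Two new bonds form, N3-C8 and N6-C1. The product has a five-membered ring of three nitrogens and two carbons.

From the structures one would expect both partners to be unactivated for this step. The forecaster reasoned that fluorines one carbon away from the triple bond would lower the alkyne's orbital energies only modestly. It assumed that the allyl group would do little to the azide's reactivity. That should give a barrier typical of uncatalysed thermal azide-alkyne chemistry. The forecaster expected a small penalty from bringing the group on C8 close to the allyl group on N3, which would push the barrier slightly up. The forecaster reasoned that two strong new sigma bonds and the stabilisation of the new ring would outweigh the lost pi bonding, and it expected a strongly exothermic reaction energy.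

The setting, unless another is named: electronic energy, ωB97M-V/def2-TZVP//B3LYP-D3(BJ)/def2-SVP, the gas phase, with a barrier measured from the separated molecules. In the calculation the saddle point sits at a barrier of 18.3 kcal/mol above the separated molecules, in electronic energy at ωB97M-V/def2-TZVP//B3LYP-D3(BJ)/def2-SVP in the gas phase. The blind forecast of 26.0 kcal/mol for the barrier in electronic energy above the separated molecules at ωB97M-V/def2-TZVP//B3LYP-D3(BJ)/def2-SVP in the gas phase was 7.7 kcal/mol too high.

Now the kinds of energy, one at a time. Zero-point energy comes in with a barrier of 19.0 kcal/mol above the separated molecules, in electronic energy with zero-point energy at ωB97M-V/def2-TZVP//B3LYP-D3(BJ)/def2-SVP in the gas phase. Enthalpy gives a barrier of 18.6 kcal/mol above the separated molecules, in enthalpy at ωB97M-V/def2-TZVP//B3LYP-D3(BJ)/def2-SVP in the gas phase. The step to free energy brings a barrier of 31.7 kcal/mol above the separated molecules, in free energy (harmonic, 1 atm) at ωB97M-V/def2-TZVP//B3LYP-D3(BJ)/def2-SVP in the gas phase. The low-mode treatment after Grimme gives each vibration an entropy between that of a harmonic oscillator and that of a free rotor, closer to the rotor the softer the vibration, while zero-point energy and enthalpy stay harmonic. With it the same saddle point has a barrier of 32.6 kcal/mol above the separated molecules, in free energy (low modes after Grimme, 1 atm) at ωB97M-V/def2-TZVP//B3LYP-D3(BJ)/def2-SVP in the gas phase. Switching the standard state, the harmonic treatment gives a barrier of 29.8 kcal/mol above the separated molecules, in free energy (harmonic, 1 M) at ωB97M-V/def2-TZVP//B3LYP-D3(BJ)/def2-SVP in the gas phase. The Grimme treatment then gives a barrier of 30.7 kcal/mol above the separated molecules, in free energy (low modes after Grimme, 1 M) at ωB97M-V/def2-TZVP//B3LYP-D3(BJ)/def2-SVP in the gas phase.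

Next, other levels on the same geometries. Side by side, with the saddle point and the minima on both sides kept as optimised at B3LYP-D3(BJ)/def2-SVP, the barrier in electronic energy above the separated molecules in the gas phase comes to 12.2 kcal/mol at B3LYP-D3(BJ)/def2-SVP, 20.5 kcal/mol at M06-2X/def2-TZVP, 17.8 kcal/mol at ωB97X-D/6-311+G(d,p), 20.3 kcal/mol at ωB97X-D/def2-TZVP and 18.3 kcal/mol at ωB97M-V/def2-TZVP. Taking the shifts in turn, set against B3LYP-D3(BJ)/def2-SVP, M06-2X/def2-TZVP//B3LYP-D3(BJ)/def2-SVP raises the barrier, counted from the separated molecules, by 8.3 kcal/mol; both barriers are in electronic energy in the gas phase. Next, set against B3LYP-D3(BJ)/def2-SVP, ωB97X-D/6-311+G(d,p)//B3LYP-D3(BJ)/def2-SVP raises the barrier, counted from the separated molecules, by 5.6 kcal/mol; both barriers are in electronic energy in the gas phase. And for the remaining one, set against B3LYP-D3(BJ)/def2-SVP, ωB97X-D/def2-TZVP//B3LYP-D3(BJ)/def2-SVP raises the barrier, counted from the separated molecules, by 8.1 kcal/mol; both barriers are in electronic energy in the gas phase.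

Continuum solvent comes last, in four versions. Going from the gas phase to a conductor-like polarizable continuum model of acetonitrile at B3LYP-D3(BJ)/def2-SVP, in electronic energy, raises the barrier, counted from the separated molecules, by 1.8 kcal/mol, while going from the gas phase to the SMD (solvation model based on density) continuum model of acetonitrile at B3LYP-D3(BJ)/def2-SVP, in electronic energy, moves the barrier, counted from the separated molecules, by 0.5 kcal/mol: the two values count as about the same. Likewise, going from the gas phase to a conductor-like polarizable continuum model of toluene at B3LYP-D3(BJ)/def2-SVP, in electronic energy, raises the barrier, counted from the separated molecules, by 1.1 kcal/mol, while going from the gas phase to the SMD (solvation model based on density) continuum model of toluene at B3LYP-D3(BJ)/def2-SVP, in electronic energy, moves the barrier, counted from the separated molecules, by 0.1 kcal/mol: the two values count as about the same.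

Now where the step leads. The path ends with a reaction energy of -71.2 kcal/mol between the minima at the two ends of the path, in electronic energy at ωB97M-V/def2-TZVP//B3LYP-D3(BJ)/def2-SVP in the gas phase. The geometry's own method has a reaction energy of -70.6 kcal/mol between the minima at the two ends of the path, in electronic energy at B3LYP-D3(BJ)/def2-SVP in the gas phase. The separated partners show a reaction energy of -76.4 kcal/mol between the separate, relaxed molecules of the two sides, in electronic energy at ωB97M-V/def2-TZVP//B3LYP-D3(BJ)/def2-SVP in the gas phase. The blind forecast of -55.0 kcal/mol for the reaction energy in electronic energy between the separate, relaxed molecules of the two sides at ωB97M-V/def2-TZVP//B3LYP-D3(BJ)/def2-SVP in the gas phase was 21.4 kcal/mol too high.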